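`C[C:4]1=[C:5](c2ccc(F)cc2)[CH2:1][CH:8]=[CH:9][CH2:10]1`

Let us begin with what is on the board. We have a six-membered carbon ring with two double bonds and two methylene groups. C4 carries a methyl group, and its ring neighbour C5 carries a phenyl group with fluorine at the para position; these two atoms share one of the double bonds. Beside C5 stands C1, a methylene carbon that bears H1. Beside C4 stands C10, the other methylene carbon, which bears H10. C8 and C9 share the remaining double bond and link C1 to C10 around the far side of the ring.

Here is the step as drawn: `C[C:4]1=[C:5](c2ccc(F)cc2)[CH2:1][CH:8]=[CH:9][CH2:10]1>>C[c:4]1[c:5](-c2ccc(F)cc2)[cH:1][cH:8][cH:9][cH:10]1.[H][H]`. As drawn, from left to right, this step is a loss of dihydrogen from a cyclohexa-1,4-diene to an arene. Reading the two sides, H1-C1 and C10-H10 break and H1-H10 forms, so each methylene group gives up one hydrogen and the ring ends up as the arene.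

The saddle point and the minima on both sides were optimised at B3LYP-D3(BJ)/def2-SVP in the gas phase, and every other level here is a single point on those geometries. How high is the barrier for this ring? How far does that number differ from level to level? And what reaction energy goes with each level?

What follows is electronic energy at B3LYP-D3(BJ)/def2-SVP in the gas phase wherever nothing else is named, with each barrier counted from the reactant at its lowest located minimum. For the departure of H1 and H10 from the ring, the calculation finds a 45.3 kcal/mol barrier in electronic energy above the reactant at its lowest located minimum at B3LYP-D3(BJ)/def2-SVP in the gas phase. Beside it we write a 47.6 kcal/mol barrier in electronic energy above the reactant at its lowest located minimum at B3LYP/def2-SVP//B3LYP-D3(BJ)/def2-SVP in the gas phase. The next line on the board carries a 45.4 kcal/mol barrier in electronic energy above the reactant at its lowest located minimum at PBE0-D3(BJ)/def2-SVP//B3LYP-D3(BJ)/def2-SVP in the gas phase. Then comes a 50.5 kcal/mol barrier in electronic energy above the reactant at its lowest located minimum at ωB97X-D/def2-SVP//B3LYP-D3(BJ)/def2-SVP in the gas phase. The final line, with another basis set in its name, holds a 50.9 kcal/mol barrier in electronic energy above the reactant at its lowest located minimum at M06-2X/6-31G(d)//B3LYP-D3(BJ)/def2-SVP in the gas phase.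

Now the reaction energies, in the same order of levels. We write down a reaction energy of -1.2 kcal/mol in electronic energy between the separate, relaxed molecules of the two sides at B3LYP-D3(BJ)/def2-SVP in the gas phase. Beside it goes a reaction energy of -2.4 kcal/mol in electronic energy between the separate, relaxed molecules of the two sides at B3LYP/def2-SVP//B3LYP-D3(BJ)/def2-SVP in the gas phase. The next two lines hold a reaction energy of 3.5 kcal/mol in electronic energy between the separate, relaxed molecules of the two sides at PBE0-D3(BJ)/def2-SVP//B3LYP-D3(BJ)/def2-SVP in the gas phase and a reaction energy of 3.6 kcal/mol in electronic energy between the separate, relaxed molecules of the two sides at ωB97X-D/def2-SVP//B3LYP-D3(BJ)/def2-SVP in the gas phase. The final line carries a reaction energy of 1.7 kcal/mol in electronic energy between the separate, relaxed molecules of the two sides at M06-2X/6-31G(d)//B3LYP-D3(BJ)/def2-SVP in the gas phase.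

With all the barriers on the board, we can take the differences line by line, keeping the same order. We begin with the dispersion term on its own: at B3LYP-D3(BJ)/def2-SVP, in electronic energy, the D3(BJ) dispersion term lowers the barrier, counted from the reactant at its lowest located minimum, by 2.3 kcal/mol. For the next level, set against B3LYP-D3(BJ)/def2-SVP, PBE0-D3(BJ)/def2-SVP//B3LYP-D3(BJ)/def2-SVP moves the barrier, counted from the reactant at its lowest located minimum, by 0.2 kcal/mol, which counts as about the same, both in electronic energy in the gas phase. Moving down a line, set against B3LYP-D3(BJ)/def2-SVP, ωB97X-D/def2-SVP//B3LYP-D3(BJ)/def2-SVP raises the barrier, counted from the reactant at its lowest located minimum, by 5.2 kcal/mol, both in electronic energy in the gas phase. And on the final line, set against B3LYP-D3(BJ)/def2-SVP, M06-2X/6-31G(d)//B3LYP-D3(BJ)/def2-SVP raises the barrier, counted from the reactant at its lowest located minimum, by 5.6 kcal/mol, both in electronic energy in the gas phase.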